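Start with the two molecules as drawn. The diene `Cl/[CH:4]=[CH:8]\[CH:7]=[CH2:9]` carries a chlorine atom on C4, one end of its four-carbon chain; the other end, C9, is an unsubstituted methylene carbon. The partner `O=C1CC[CH:2]=[C:6]1Br` is a five-membered ring ketone whose ring double bond joins C2 and C6. C6 bears a bromine atom and sits next to the carbonyl carbon, while C2 bears a hydrogen and continues into the saturated part of the ring.

Which bonds must change to reach `O=C1CC[C@@H:2]2[C@@H:4](Cl)[CH:8]=[CH:7][CH2:9][C@:6]12Br`? C9-C6 forms and C4-C2 forms, two new bonds that link each end of the diene to one alkene carbon. C9-C7, C8-C4 and C6-C2 each drop to a single bond, and C7-C8 rises to a double bond. A new six-membered carbocycle is thereby fused to the cyclopentanone.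

What shape does the saddle point take? The reacting atoms form a ring of six atoms there, and the arrangement is endo. This geometry, like those of the minima on both sides, was optimised at B3LYP-D3(BJ)/def2-SVP in the gas phase; each further level is a single point on these geometries.

How high is the barrier, and how far does its value differ between the levels? A convention comes ahead of any energy: unless something else is named, an energy here is an electronic energy at B3LYP-D3(BJ)/def2-SVP in the gas phase, and a barrier is counted from the separated molecules.

For the barriers, on the geometries optimised at B3LYP-D3(BJ)/def2-SVP, the saddle point's and those of the minima on both sides, the barrier in electronic energy above the separated molecules in the gas phase comes to 18.6 kcal/mol at B3LYP-D3(BJ)/def2-SVP, 33.4 kcal/mol at B3LYP/6-31G(d), 22.4 kcal/mol at M06-2X/6-31G(d), 26.0 kcal/mol at M06-2X/def2-TZVP, 26.3 kcal/mol at ωB97M-V/def2-TZVP and 28.8 kcal/mol at ωB97X-D/def2-TZVP.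

What does the step release? At the geometry's own level the calculation finds a -42.9 kcal/mol reaction energy in electronic energy between the separate, relaxed molecules of the two sides at B3LYP-D3(BJ)/def2-SVP in the gas phase. The first of the single points yields a -30.6 kcal/mol reaction energy in electronic energy between the separate, relaxed molecules of the two sides at B3LYP/6-31G(d)//B3LYP-D3(BJ)/def2-SVP in the gas phase. Next come a -47.3 kcal/mol reaction energy in electronic energy between the separate, relaxed molecules of the two sides at M06-2X/6-31G(d)//B3LYP-D3(BJ)/def2-SVP in the gas phase and a -40.9 kcal/mol reaction energy in electronic energy between the separate, relaxed molecules of the two sides at M06-2X/def2-TZVP//B3LYP-D3(BJ)/def2-SVP in the gas phase. The two remaining levels give a -44.2 kcal/mol reaction energy in electronic energy between the separate, relaxed molecules of the two sides at ωB97M-V/def2-TZVP//B3LYP-D3(BJ)/def2-SVP in the gas phase and a -41.0 kcal/mol reaction energy in electronic energy between the separate, relaxed molecules of the two sides at ωB97X-D/def2-TZVP//B3LYP-D3(BJ)/def2-SVP in the gas phase.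

How large is each shift of the barrier against the geometry's own level? In the same order of levels, going from B3LYP-D3(BJ)/def2-SVP to B3LYP/6-31G(d)//B3LYP-D3(BJ)/def2-SVP, in electronic energy in the gas phase, raises the barrier, counted from the separated molecules, by 14.8 kcal/mol. Going from B3LYP-D3(BJ)/def2-SVP to M06-2X/6-31G(d)//B3LYP-D3(BJ)/def2-SVP, in electronic energy in the gas phase, raises the barrier, counted from the separated molecules, by 3.8 kcal/mol. Going from B3LYP-D3(BJ)/def2-SVP to M06-2X/def2-TZVP//B3LYP-D3(BJ)/def2-SVP, in electronic energy in the gas phase, raises the barrier, counted from the separated molecules, by 7.4 kcal/mol. Going from B3LYP-D3(BJ)/def2-SVP to ωB97M-V/def2-TZVP//B3LYP-D3(BJ)/def2-SVP, in electronic energy in the gas phase, raises the barrier, counted from the separated molecules, by 7.7 kcal/mol. Going from B3LYP-D3(BJ)/def2-SVP to ωB97X-D/def2-TZVP//B3LYP-D3(BJ)/def2-SVP, in electronic energy in the gas phase, raises the barrier, counted from the separated molecules, by 10.1 kcal/mol.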